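Could you walk me through what changes in this adduct of a borane and an imine?

Gladly, and we will take it slowly, starting from the groups on the reacting atoms in the reaction as drawn: `C[C:1](C)=[N+:7](C1OCCO1)[BH3-:5]>>C[CH:1](C)[N:7](C1OCCO1)[BH2:5]`.

As drawn, from left to right, this step is a hydride shift from boron to carbon in the Lewis adduct of a borane and an imine.

The step starts from the Lewis adduct of the borane and the imine, and the B-N bond stays; the saddle point and the path are computed here for that adduct alone, in the gas phase.

Start on the left side, with the reactant. Two methyl groups sit on C1, and a double bond joins C1 to N7. The boron atom B5 carries three hydrogens, and H5 is one of them. A dioxolane ring stands on N7, attached through the ring carbon between its two oxygens. The reactant has two formal charges, a plus on N7 and a minus on B5, and the molecule as a whole is neutral.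

Now the right side. The product is an aminoborane with no formal charges at all. The H5-C1 bond is new here, and C1 now has four single bonds, which turns it into the central carbon of an isopropyl group on N7. The B5-H5 bond is gone, and B5 keeps two hydrogens. The C1-N7 double bond drops to a single bond. In the drawing, B5 has four bonds on the left side and three on the right side, and N7 has four bonds on the left side and three on the right side.

In this class one molecule becomes another; both reaction energies are differences between the reactant and the product, each at its lowest located minimum, product side less reactant side; the level is B3LYP-D3(BJ)/def2-SVP in the gas phase, for geometries and harmonic frequencies too.

The electronic reaction energy of this step, -29.5 kcal/mol, becomes -27.2 kcal/mol with zero-point energy: the correction amounts to +2.3 kcal/mol.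

The correction is a change in zero-point energy, the energy that every vibration keeps even at absolute zero: as many molecules leave as entered, and what changes is how stiff the vibrations are.

Across all classes, over 14,077 computed steps in which one molecule becomes another (none larger than 26 non-hydrogen atoms), the corrections centre on a median of 0.0 kcal/mol, with four in five between -0.9 kcal/mol and +1.8 kcal/mol; where no class is known, nothing is added to the electronic reaction energy; keep a margin of 1.8 kcal/mol.

Counting this class alone, 90 steps give a median correction of +1.8 kcal/mol, four in five between +1.1 kcal/mol and +2.8 kcal/mol; the step told here stands inside that range.

Knowing the class sharpens the estimate: add 1.8 kcal/mol to the electronic reaction energy of a further step to reach the one with zero-point energy, margin 1.0 kcal/mol, as far as that range reaches from the median; both margins are on the correction between the two kinds of energy, neither on the level's own error.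

On this step the coarser rule adds nothing: -29.5 kcal/mol against -27.2 kcal/mol computed, 2.3 kcal/mol apart, outside the coarser rule's margin of 1.8 kcal/mol.

Worked with the class's median, -29.5 kcal/mol plus 1.8 kcal/mol comes to -27.7 kcal/mol, 0.5 kcal/mol from the computed -27.2 kcal/mol, inside the class's margin of 1.0 kcal/mol; on this step the class's rule is the closer of the two.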